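The trifluoromethyl member is `C[C:5](=O)[O:2]/[C:1](C)=[CH:9]\[C:4](C)=[N:3]\C(F)(F)F>>C[C:5](=O)[N:3](C(F)(F)F)/[C:4](C)=[CH:9]\[C:1](C)=[O:2]`, and the methoxymethyl member is `COC/[N:3]=[C:4](C)/[CH:9]=[C:1](/C)[O:2][C:5](C)=O>>COC[N:3](/[C:4](C)=[CH:9]\[C:1](C)=[O:2])[C:5](C)=O`. Each of the two reactions drawn here, read from left to right, is a 1,5-shift of an acyl group from oxygen to nitrogen.

The single change between the two structures is the group on N3: the trifluoromethyl member carries a trifluoromethyl group there, the methoxymethyl member a methoxymethyl group. Each group is bonded to N3 through carbon; in the trifluoromethyl group that carbon bears three fluorine atoms, in the methoxymethyl group two hydrogen atoms and a methoxy group. The rest of the two reactants is identical. Each reactant is an open chain of five atoms, O2, C1, C9, C4 and N3, with C9-C1 and N3-C4 drawn as double bonds and a methyl group on each of C1 and C4. O2 bears an acetyl group through its carbonyl carbon, C5. Each molecule is an enol ester at one end of the chain and an imine at the other. In both reactions N3-C5 forms and O2-C5 breaks in the same step. C4-C9 and C1-O2 each rise to a double bond, and N3-C4 and C9-C1 each drop to a single bond. The changed group sits on N3, an atom that gains a bond. Each product is an amide: N3 bears the acetyl group, the changed group and C4, while C1 is a ketone carbonyl carbon with O2 as its oxygen.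

The zero of both barriers is the reactant at its lowest located minimum; no lower barrier is named where the two lie within 1.0 kcal/mol; both kinds of energy rest on the geometries computed at B3LYP-D3(BJ)/def2-SVP, and the harmonic frequencies are computed there too; the numbers compared are barriers at B3LYP-D3(BJ)/def2-SVP in the gas phase; 298.15 K and 1 atm, ideal gas, are the conditions of the free energies. In electronic energy one finds a barrier of 12.5 kcal/mol for the trifluoromethyl member and of 4.6 kcal/mol for the methoxymethyl member: the methoxymethyl member has the lower barrier, by 7.9 kcal/mol. The trifluoromethyl member's barrier stands at 13.4 kcal/mol and the methoxymethyl member's at 6.2 kcal/mol in free energy, a gap of 7.2 kcal/mol with the methoxymethyl member as the lower. Going from electronic energy to free energy, the barrier of the trifluoromethyl member moves by +0.9 kcal/mol, that of the methoxymethyl member by +1.6 kcal/mol; the gap, the methoxymethyl member's barrier less the trifluoromethyl member's, goes from -7.9 kcal/mol to -7.2 kcal/mol: a move of 0.7 kcal/mol. Across 171 counted pairs of 150 reactions in this class, barriers move by 2.2 kcal/mol in the median, gaps by 0.4 kcal/mol, each taken without its sign; in eight of ten pairs the gap moves by 1.0 kcal/mol at most; 104 of the pairs have a gap that is called in electronic energy: in free energy the order is kept in 93 of these, turned round in none and too close to call in 11; the count takes in this pair too. For a further pair of this class, what the gap is in electronic energy serves as the estimate in free energy, and eight of ten stay within 1.0 kcal/mol of that; against a gap's 0.4 kcal/mol, a barrier's own median move is 2.2 kcal/mol: twice as much or more; these numbers leave aside how near the harmonic treatment comes to the truth. For this pair the gap's move is 0.7 kcal/mol: within the 1.0 kcal/mol that covers eight cases of ten; and the order stands: the lower barrier is the methoxymethyl member's in electronic energy and in free energy.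

How often such an estimate holds was counted on some computed cases of the class; for further cases it may hold less often.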